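The bonds that have to be made and broken stand in the labelled reaction `N[C:1](=[CH2:2])[CH2:3][CH2:9][NH2:6]>>N[C:1]([CH3:2])=[CH2:3].[NH:6]=[CH2:9]`. The steps of one class all share one pattern of changing bonds between the same elements; in this step a carbon-hydrogen bond forms, a carbon-carbon bond breaks, a hydrogen-nitrogen bond breaks, a carbon-carbon single bond becomes a double bond, a carbon-nitrogen single bond becomes a double bond and a carbon-carbon double bond becomes a single bond; the members are steps that start from one molecule, taken from two public data sets and computed anew. For the class it counts which bonds change and which of them share an atom, nothing else in the molecule; no member has more than 10 non-hydrogen atoms.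

The one bond to be made is C2-H6, and the two to be broken are N6-H6 and C9-C3. The reactant `[CH2:2]=[C:1](N)[CH2:3][CH2:9][NH2:6]` is an open chain of four carbons, an enamine with a second amino group at the other end of the chain. C2 is a methylene end, doubly bonded to C1. C1 bears an unlabelled amino group and is singly bonded to C3. C3 and C9 are two linked methylene groups, and C9 carries N6, a nitrogen bearing H6 and one further hydrogen. Three further bonds change in order: C9-N6 rises to a double bond, C1-C3 rises to a double bond, and C2-C1 drops to a single bond. The changing bonds share atoms: C2-H6 and N6-H6 share H6, C9-C3 and C9-N6 share C9, C9-C3 and C1-C3 share C3, and C1-C3 and C2-C1 share C1. At the saddle point, C1, C2, H6, N6, C9 and C3 form a ring of six atoms. The one molecule gives two: `[CH2:3]=[C:1]([CH3:2])N`, in which C2 is a new methyl group and C3 a new methylene end, and the imine `[CH2:9]=[NH:6]`, in which N6 bears a single hydrogen.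

Both barriers count from the minimum at the reactant end of the path, at B3LYP-D3(BJ)/def2-SVP, with geometries and harmonic frequencies of that level, as an ideal gas at 298.15 K and 1 atm; in this class one molecule passes through the saddle point. To the electronic barrier are added the changes in zero-point energy and thermal enthalpy and the entropy term, which is minus the temperature times the change in entropy. In electronic energy the barrier is 40.9 kcal/mol, in free energy 37.3 kcal/mol: this step's correction comes to -3.6 kcal/mol. -4.2 kcal/mol is the median correction over 44 of the class's steps, and -5.0 kcal/mol to -2.7 kcal/mol holds four in five of them; the step told here lies inside that range. An estimate for a further step of the class: its electronic barrier with 4.2 kcal/mol taken off, give or take 1.5 kcal/mol; at least four counted steps in five bear that out. What the median correction gives here, 36.7 kcal/mol, misses the computed 37.3 kcal/mol by 0.6 kcal/mol: inside the margin.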